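The ylide `CC[C:1]#[N+:2][CH2-:4]` carries an ethyl group on C1, and its other end, C4, is a bare methylene, with N2 between the two. The alkyne `COC(=O)C[C:7]#[CH:9]` has a hydrogen on C9 and, on C7, a methylene that leads on to a methyl ester, so one saturated carbon stands between the ester group and the triple bond. Two new carbon-carbon bonds form on each of two paths, and they differ in which alkyne carbon meets which end of the ylide. On the path named substituted carbon at unsubstituted carbon, C1-C9 and C4-C7 form, as drawn in `CC[C:1]#[N+:2][CH2-:4].COC(=O)C[C:7]#[CH:9]>>CC[C:1]1=[N:2][CH2:4][C:7](CC(=O)OC)=[CH:9]1`, giving `CC[C:1]1=[N:2][CH2:4][C:7](CC(=O)OC)=[CH:9]1`. On the path named substituted carbon at substituted carbon, C1-C7 and C4-C9 form, as drawn in `CC[C:1]#[N+:2][CH2-:4].COC(=O)C[C:7]#[CH:9]>>CC[C:1]1=[N:2][CH2:4][CH:9]=[C:7]1CC(=O)OC`, giving `CC[C:1]1=[N:2][CH2:4][CH:9]=[C:7]1CC(=O)OC`. Each product is a five-membered ring holding one nitrogen. C7-C9 is drawn triple in the alkyne and double in each product, and C1-N2 likewise goes from triple in the ylide to double in each product. C4 keeps two hydrogens and becomes the ring methylene beside N2. On the path with C4-C7, the ethyl group and the ester-bearing chain stand apart, with C9 between them. On the path with C1-C7, they sit on neighbouring ring carbons.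

From these structures the forecaster reasoned that the filled orbital of the ylide would be concentrated on C4. The empty orbital of the alkyne should have its larger lobe on C9. Matching the large lobes would put C4 onto C9 and C1 onto C7. The forecaster thought that the filled orbital of the alkyne and the empty orbital of the ylide would support C1 bonding to C7 as well. The forecaster expected that the substituted carbon at substituted carbon path would have the lower barrier. The ethyl group and the ester-bearing chain on neighbouring carbons should pull the other way. The forecaster judged that the orbital preference would win over this pull and that its margin would be partly eroded.

Here the level is ωB97M-V/def2-TZVP//B3LYP-D3(BJ)/def2-SVP in the gas phase, energies are told in electronic energy and a barrier is measured from the separated molecules, save where something else is named. As to the order of the two barriers, the blind forecast that the substituted carbon at substituted carbon path would have the lower barrier holds: the barrier in electronic energy above the separated molecules at ωB97M-V/def2-TZVP//B3LYP-D3(BJ)/def2-SVP in the gas phase on the substituted carbon at substituted carbon path, 5.5 kcal/mol, is lower than that on the substituted carbon at unsubstituted carbon path, 8.0 kcal/mol. The blind forecast of 1.5 kcal/mol for the gap by which the substituted carbon at substituted carbon path would lie below the other, both barriers taken in electronic energy above the separated molecules at ωB97M-V/def2-TZVP//B3LYP-D3(BJ)/def2-SVP in the gas phase, came out 1.0 kcal/mol too small, which counts as a hit. From the common zero, the barrier in electronic energy above the separated molecules at ωB97M-V/def2-TZVP//B3LYP-D3(BJ)/def2-SVP in the gas phase of the substituted carbon at substituted carbon path lies 2.5 kcal/mol below that of the substituted carbon at unsubstituted carbon path, and the substituted carbon at substituted carbon path is favoured over the substituted carbon at unsubstituted carbon path, of the paths computed. A second pair of barriers stands beside these: the barrier in electronic energy above the separated molecules at B3LYP-D3(BJ)/def2-SVP in the gas phase on the substituted carbon at unsubstituted carbon path, 5.7 kcal/mol, is higher than that on the substituted carbon at substituted carbon path, 2.5 kcal/mol. Both paths end in a ring, and the two products can be set beside each other as well: the reaction energy in electronic energy between the separate, relaxed molecules of the two sides at ωB97M-V/def2-TZVP//B3LYP-D3(BJ)/def2-SVP in the gas phase on the substituted carbon at unsubstituted carbon path, -98.2 kcal/mol, and that on the substituted carbon at substituted carbon path, -98.6 kcal/mol, are about the same.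

How far have the new bonds come at the two saddle points? The bond orders are of Wiberg's kind, in the IAO basis, at B3LYP-D3(BJ)/def2-SVP. Take the pair that joins C1 to C9 and C4 to C7. C1-C9 stands at 18% of its change in bond order at the transition state of the substituted carbon at unsubstituted carbon path, and C4-C7 stands at 18% of its change in bond order. C4-C7 and C1-C9 are about equally far along at the transition state of the substituted carbon at unsubstituted carbon path. The other pair joins C1 to C7 and C4 to C9. C1-C7 stands at 19% of its change in bond order at the transition state of the substituted carbon at substituted carbon path, and C4-C9 stands at 21% of its change in bond order. At the transition state of the substituted carbon at substituted carbon path, C4-C9 and C1-C7 are about equally far along. Side by side, the mean share of their change in bond order that the two forming bonds have made at the transition state of the substituted carbon at unsubstituted carbon path, 18%, and that at the transition state of the substituted carbon at substituted carbon path, 20%, are about the same. The transition state is early in both paths. The two pairs can also be compared by their synchronicity: the synchronicity at the transition state of the substituted carbon at substituted carbon path, 0.93, is smaller than that at the transition state of the substituted carbon at unsubstituted carbon path, 0.99.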